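Put this step on the board and read it with me: `COC[C:1](c1ccoc1)=[O+:7][BH-:6](C)C>>COC[C@H:1](c1ccoc1)[O:7][B:6](C)C`.

On seeing the structures the forecaster thought that C1 would carry a good deal of positive character from the oxygen bound to boron. The step drawn here, read from left to right, is a hydride shift from boron to carbon in the Lewis adduct of a borane and a carbonyl compound.

What can you read straight off the drawing? On the left, B6 bears H6 and two methyl groups and is bound to O7, and O7 is double-bonded to C1. The same C1 bears a methoxymethyl group and a five-membered ring that holds one oxygen. O7 has a formal plus charge and B6 a formal minus charge. On the right both formal charges are gone, and C1 bears the former H6. So the H6-C1 bond forms, the B6-H6 bond breaks, and C1-O7 drops to a single bond.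

What would the groups on C1 do to the barrier? The forecaster reasoned that the ring would donate into C1 and raise the barrier a little. It argued that the methoxymethyl group would withdraw through its oxygen and lower the barrier somewhat. The two methyl groups on boron should make the hydride slightly more available. The forecaster judged that the step should run strongly downhill because a strong carbon-hydrogen bond would replace a weaker boron-hydrogen bond. The forecaster concluded that the transition state should come early. It expected B6-H6 to be stretched modestly and H6-C1 to be still long. It guessed a figure for the barrier and a length for each of these two bonds.

Now to the calculation, and to the energies. The level is ωB97M-V/def2-TZVP//B3LYP-D3(BJ)/def2-SVP in the gas phase and the energies are given in electronic energy, unless something else is named; a barrier is counted from the reactant at its lowest located minimum. Set the two sides against each other and you get a -40.1 kcal/mol reaction energy in electronic energy between the separate, relaxed molecules of the two sides at ωB97M-V/def2-TZVP//B3LYP-D3(BJ)/def2-SVP in the gas phase. And how high is the climb? The calculation gives an 11.9 kcal/mol barrier in electronic energy above the reactant at its lowest located minimum at ωB97M-V/def2-TZVP//B3LYP-D3(BJ)/def2-SVP in the gas phase. The blind forecast of 9.0 kcal/mol for the barrier in electronic energy above the reactant at its lowest located minimum at ωB97M-V/def2-TZVP//B3LYP-D3(BJ)/def2-SVP in the gas phase lies 2.9 kcal/mol under the calculated value.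

Next, the geometry, starting with the bond that breaks. The path opens with B6-H6 at 1.23 Å at the reactant end of the path, and the optimised saddle structure has B6-H6 at 1.27 Å at the transition state. The forecast of 1.33 Å for B6-H6 is 0.06 Å longer than the calculated value and counts as a hit.

What about the bond that forms? The path closes with H6-C1 at 1.10 Å at the product end of the path, and the transition state has H6-C1 at 1.90 Å at the transition state. The forecast of 1.50 Å for H6-C1 is 0.40 Å shorter than the calculated value.

What motion carries the hydrogen across? The transition state has a single imaginary frequency of 318i cm-1. Of the stretching of the two forming and breaking bonds in the imaginary mode, H6-C1 makes up 97%.

Now turn to the electrons. The charges are IAO charges and the bond orders are of Wiberg's kind, in the IAO basis, at B3LYP-D3(BJ)/def2-SVP. Where does the charge sit on the three atoms of the transfer? On boron you read B6 with a charge of 0.07 e at the reactant end of the path and B6 with a charge of 0.14 e at the transition state. On the travelling hydrogen you read H6 with a charge of -0.07 e at the reactant end of the path and H6 with a charge of -0.03 e at the transition state. On the carbon you read C1 with a charge of 0.36 e at the reactant end of the path and C1 with a charge of 0.39 e at the transition state.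

And the bonds themselves? The transition state has a bond order of 0.12 for H6-C1, next to a bond order of 0.75 for B6-H6. Around O7 you find a bond order of 1.31 for C1-O7, along with a bond order of 0.58 for B6-O7.

How far along the way are the two bonds that the drawing changes? H6-C1 has covered 12% of the way to its product bond order, and B6-H6 has covered 19% of the way to its product bond order. On average the two forming and breaking bonds stand at 16% of their change in bond order. So where on the path does this saddle point stand? The blind forecast that the transition state would be early holds: the transition state is early.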